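The forecaster could see the structures, the bonds that change, the level, the medium and what was asked. It could see no energy, no length and no charge from the calculation. The reaction before it was `N#CC[N:3]=[N+:9]=[N-:5].C[C:1]#[C:4]C1CCC1>>C[c:1]1[n:3](CC#N)[n:9][n:5][c:4]1C1CCC1`. The step drawn here, read from left to right, is a 1,3-dipolar cycloaddition of an azide to an alkyne. Partner A is `N#CC[N:3]=[N+:9]=[N-:5]`, which bears N3, N5 and N9, and partner B is `C[C:1]#[C:4]C1CCC1`, which bears C1 and C4.

The drawing alone settles several points. In partner A, N3 carries the cyanomethyl group, N9 is the central nitrogen and N5 is the terminal one. In partner B, C1 carries a methyl group and C4 carries a cyclobutyl ring. The drawn product holds a five-membered ring with three nitrogens and two carbons. N3-C1 and N5-C4 are the two bonds that form.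

From these structures the forecaster reasoned that the cost would lie in bending the linear azide and in pushing the alkyne substituents out of line. It also reasoned that bringing the two closed-shell pi systems together should add to that cost. The forecaster thought that an internal alkyne should be a sluggish partner because both ends would have to bend away from the azide. It judged that the cyclobutyl ring next to N5 and the methyl group next to N3 should keep the barrier from rising further. On the geometry, the forecaster mistook N5 for the more nucleophilic end of the dipole, which in an azide is the substituted nitrogen, here N3. It expected N5-C4 to be the shorter of the two forming bonds at the saddle point, and it expected N3-C1 to be somewhat longer. It pictured the alkyne only partly bent and the azide only partly curved. It expected a transition state central between reactants and product.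

The calculation can now take these points in turn, and energy comes first. For what comes next, energies are given in electronic energy with zero-point energy at M06-2X/def2-TZVP//B3LYP-D3(BJ)/def2-SVP in the gas phase and a barrier is counted from the separated molecules, unless something else is named. The height of the step divides into a distortion part and an interaction part. The electronic distortion energy of partner A at B3LYP-D3(BJ)/def2-SVP in the gas phase, 19.5 kcal/mol, is larger than that of partner B, 8.9 kcal/mol. Against these two costs stands an electronic interaction energy of -14.8 kcal/mol between the two distorted partners at the transition state at B3LYP-D3(BJ)/def2-SVP in the gas phase. The 19.5 kcal/mol of electronic energy to distort partner A, the 8.9 kcal/mol of electronic energy to distort partner B and the electronic interaction energy of -14.8 kcal/mol between them add up to the barrier of 13.6 kcal/mol in electronic energy above the separated molecules at B3LYP-D3(BJ)/def2-SVP in the gas phase. The calculation's reference figure is a barrier that comes to 23.2 kcal/mol in electronic energy with zero-point energy above the separated molecules at M06-2X/def2-TZVP//B3LYP-D3(BJ)/def2-SVP in the gas phase. The blind forecast of 27.0 kcal/mol for the barrier in electronic energy with zero-point energy above the separated molecules at M06-2X/def2-TZVP//B3LYP-D3(BJ)/def2-SVP in the gas phase turned out 3.8 kcal/mol too high. For the overall step the calculation has a reaction energy that comes to -65.4 kcal/mol in electronic energy with zero-point energy between the separate, relaxed molecules of the two sides at M06-2X/def2-TZVP//B3LYP-D3(BJ)/def2-SVP in the gas phase.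

The frontier orbitals of the separated molecules are a further part of the account. For partner A the calculation places the HOMO of partner A at -7.9 eV at B3LYP-D3(BJ)/def2-SVP and the LUMO of partner A at -1.6 eV at B3LYP-D3(BJ)/def2-SVP. For partner B the corresponding levels are the HOMO of partner B at -6.7 eV at B3LYP-D3(BJ)/def2-SVP and the LUMO of partner B at 1.2 eV at B3LYP-D3(BJ)/def2-SVP. Taken crosswise, the gap from the HOMO of partner B to the LUMO of partner A at B3LYP-D3(BJ)/def2-SVP, 5.1 eV, is smaller than the gap from the HOMO of partner A to the LUMO of partner B at B3LYP-D3(BJ)/def2-SVP, 9.1 eV.

The geometry of the saddle point comes next. The optimised structure has N3-C1 at 2.26 Å at the transition state. The forecast of 2.30 Å for N3-C1 turned out 0.04 Å too long, which counts as a hit. The other new bond stands at N5-C4 at 2.15 Å. The forecast of 2.18 Å for N5-C4 turned out 0.03 Å too long, which counts as a hit. In the finished ring the calculation has N3-C1 at 1.37 Å at the product end of the path and N5-C4 at 1.37 Å.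

Lengths leave open how much bonding exists at the saddle point, and for that question the bond orders are of Wiberg's kind, in the IAO basis and the charges are IAO charges, at B3LYP-D3(BJ)/def2-SVP. Between the partners the calculation has a bond order of 0.24 for N3-C1 at the transition state and a bond order of 0.30 for N5-C4. Inside the partners the same structure has a bond order of 2.12 for N9-N5 and a bond order of 2.45 for C1-C4. Charge also passes between the two molecules: partner A has taken up 0.08 e of charge at the transition state, and partner B has given up 0.08 e of charge at the transition state. Atom by atom, the calculation sets -0.29 e on N3 at the reactant end of the path beside -0.23 e on N3 at the transition state. At the alkyne end the corresponding pair is -0.06 e on C1 at the reactant end of the path and -0.01 e on C1 at the transition state.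

The remaining question concerns the course of the path and the place of the saddle point on it. Along the path the bonds change in one stage. N3-C1 stands at 19% of its change in bond order at the transition state, and N5-C4 stands at 23% of its change in bond order. At the transition state, N5-C4 and N3-C1 are about equally far along. On average the two forming bonds stand at 21% of their change in bond order at the transition state. The blind forecast that the transition state would be central does not hold: the saddle point is early.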